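`C[c:4]1[n:7][n:9][cH:3][n:6][n:10]1.[CH:8]#[CH:1]`

One group is all that separates the two reactions in front of you: a hydrogen on C8 of `C#C` is replaced by a trimethylsilyl group in `C#C[Si](C)(C)C`. What does that partner meet? It meets the ring `C[c:4]1[n:7][n:9][cH:3][n:6][n:10]1`, six atoms with four nitrogens among them. Look at its two carbons: C4 carries a methyl group, C3 carries a hydrogen, and two nitrogens separate them on either side.

Here is the hydrogen member as drawn: `C[c:4]1[n:7][n:9][cH:3][n:6][n:10]1.[CH:8]#[CH:1]>>C[C@@:4]12[N:7]=[N:9][C@@H:3]([N:6]=[N:10]1)[CH:1]=[CH:8]2`. Now read the labels with care. Two bonds form, C4-C8 and C3-C1, and the trimethylsilyl member makes the same two, as you can see in `C[c:4]1[n:7][n:9][cH:3][n:6][n:10]1.C[Si](C)(C)[C:8]#[CH:1]>>C[Si](C)(C)[C:8]1=[CH:1][C@@H:3]2[N:9]=[N:7][C@@:4]1(C)[N:10]=[N:6]2`. Where, then, does the changed group sit? It sits right on a reacting atom, C8, the carbon that bonds to the methyl-bearing C4. Its neighbour C1 keeps its hydrogen in both members.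

That gives you four questions to carry along. What happens to the barrier? How do the two new bonds stand against each other? What charge sits on C8? And where does the step end?

Take the barrier to begin with. For the energies, unless the sentence names something else, read every energy as electronic energy at ωB97M-V/def2-TZVP on geometries from B3LYP-D3(BJ)/def2-SVP in the gas phase and every barrier as measured from the separated molecules. What does the calculation say about the change of group? Going from the hydrogen member to the trimethylsilyl member raises the barrier in electronic energy above the separated molecules at ωB97M-V/def2-TZVP//B3LYP-D3(BJ)/def2-SVP in the gas phase by 1.6 kcal/mol, from 17.9 kcal/mol to 19.5 kcal/mol.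

Now look at each member's transition state in turn, and judge for yourself what you see there. For everything on bonds and charges, the charges are IAO charges and the bond orders are of Wiberg's kind, in the IAO basis, at B3LYP-D3(BJ)/def2-SVP. Start with C4-C8, the bond at the changed atom, and hold it against C3-C1. C3-C1 and C4-C8 are about equally far along at the transition state of the hydrogen member. How evenly do the bonds change across the pair? The synchronicity at the transition state of the hydrogen member, 0.97, is larger than that at the transition state of the trimethylsilyl member, 0.89.

Next, turn to the atom that carries the group. What charge does C8 hold in each member? The charge on C8 at the transition state of the trimethylsilyl member, -0.30 e, is more negative than that at the transition state of the hydrogen member, -0.16 e. And the position on the path? The transition state is early in both members. What about the other reacting carbons, and the progress of the forming bonds? The two members are about the same in the mean share of their change in bond order that the two forming bonds have made, the charge on C4, the charge on C3 and the charge on C1, all at the transition state.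

Where does the step end? Follow the ring through to the product, `C[Si](C)(C)[C:8]1=[CH:1][C@H:3]2[N:6]=[N:10][C@:4]1(C)[N:7]=[N:9]2` for the trimethylsilyl member and `C[C@:4]12[CH:8]=[CH:1][C@H:3]([N:6]=[N:10]1)[N:9]=[N:7]2` for the hydrogen member. You will find N7-N9 and N10-N6 drawn as double bonds there, along with C8-C1, and C3 and C4 now link three bridges. The calculation compares the two ends directly: the reaction energy in electronic energy between the separate, relaxed molecules of the two sides at ωB97M-V/def2-TZVP//B3LYP-D3(BJ)/def2-SVP in the gas phase for the hydrogen member, -40.6 kcal/mol, is lower than that for the trimethylsilyl member, -33.6 kcal/mol.

Here is one question for you to weigh yourself: how far does the difference between the barriers hang on the method? The barrier in electronic energy above the separated molecules at B3LYP-D3(BJ)/def2-SVP in the gas phase for the hydrogen member, 14.2 kcal/mol, and that for the trimethylsilyl member, 14.6 kcal/mol, are about the same.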